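In `COC(=O)C[C:2]#[N+:9][S-:7].c1cncc([C:1]#[CH:3])c1>>COC(=O)C[c:2]1[n:9][s:7][c:1](-c2cccnc2)[cH:3]1`, the bonds C2-C3 and S7-C1 have to be made, and no bond has to be broken outright. The step drawn here, read from left to right, is a 1,3-dipolar cycloaddition of a nitrile sulfide to an alkyne. The nitrile sulfide is `COC(=O)C[C:2]#[N+:9][S-:7]`. Its reacting unit consists of the three atoms C2, N9 and S7: C2 is triple-bonded to N9, N9 carries the formal positive charge, and S7, bonded to N9, carries the formal negative charge. Beyond the unit, C2 bears a methylene group, and the methylene carbon is attached to the carbonyl carbon of a methyl ester. The alkyne is `[CH:3]#[C:1]c1cccnc1`, a pyridine that carries an ethynyl group. Its triple bond joins C1 and C3. C1 is attached to a ring carbon of the pyridine, and one further ring carbon separates that position from the ring nitrogen. C3 is the terminal alkyne carbon and bears one hydrogen. The two ends of the nitrile sulfide each meet one alkyne carbon: C2-C3 joins the ester-bearing end to the terminal carbon, and S7-C1 joins the sulfur end to the pyridine-bearing carbon. C2-N9 and C3-C1 are drawn as triple bonds in the reactants and as ring bonds in the product, and the nitrogen-sulfur bond remains in place. The ester group and the pyridine ring take no part in the bond changes. The product, `COC(=O)C[c:2]1[cH:3][c:1](-c2cccnc2)[s:7][n:9]1`, contains one new ring, a five-membered isothiazole, and the formal charges of the nitrile sulfide are gone from it. In that ring, C2 bears the methylene group, C1 bears the pyridine ring, and C3 keeps its hydrogen. Barriers from the separated molecules, in electronic energy, in the gas phase, on geometries optimised at B3LYP-D3(BJ)/def2-SVP. This step's barrier reads 4.1 kcal/mol at B3LYP-D3(BJ)/def2-SVP and 7.0 kcal/mol at B3LYP-D3(BJ)/def2-TZVP, a move by +2.9 kcal/mol. In its class, 298 steps computed alike, the same change comes to +2.4 kcal/mol in the median and to between +1.8 kcal/mol and +3.4 kcal/mol in eight of ten: this step lies inside that span. Add the class's median to a barrier at B3LYP-D3(BJ)/def2-SVP: in eight of ten or more of these steps the sum lay within 1.0 kcal/mol of the barrier at B3LYP-D3(BJ)/def2-TZVP; on a next step of the class allow for as much. For this step the sum is 6.5 kcal/mol and the barrier at B3LYP-D3(BJ)/def2-TZVP 7.0 kcal/mol: 0.5 kcal/mol apart, within the allowance.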